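In `O=[N+]([O-])c1cccc(-[c:5]2[n:3][n:9][cH:1][n:7][n:8]2)c1.CO[C:6]#[CH:11]>>CO[C:6]1=[CH:11][C@@H:1]2[N:9]=[N:3][C@@:5]1(c1cccc([N+](=O)[O-])c1)[N:8]=[N:7]2`, the reacting atoms of the six-membered ring are C1 and C5, which stand opposite each other with two nitrogen atoms between them on each side. C5 carries a phenyl ring with a nitro group in the meta position, and C1 carries hydrogen alone. N3 and N8 flank C5, while N7 and N9 flank C1. The alkyne has a methoxy group on C6 and hydrogen on C11. Reading the two sides against each other, C5-C6 and C1-C11 are the two new bonds: the carbon bearing the aryl group joins the carbon bearing the methoxy group, and C1 joins the hydrogen-bearing end of the alkyne. C6-C11 is drawn triple on the left and double on the right. In the product, C1 and C5 are bridgeheads linked by three bridges of two atoms each. N3-N9 and N8-N7 each rise to a double bond, and C5-N3, C5-N8, N7-C1 and N9-C1 each drop to a single bond. As drawn, from left to right, this step is a Diels-Alder reaction of an azine with an alkyne.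

The drawing leaves the energies open. How high is the barrier on the way to these bonds, what is the reaction energy, and how far do these numbers differ from one level to another? The saddle point and the minima on both sides were optimised at B3LYP-D3(BJ)/def2-SVP, and the other levels below are single points on those structures. The setting, unless another is named: electronic energy, B3LYP-D3(BJ)/def2-SVP, the gas phase, with a barrier measured from the separated molecules. For the saddle point, the calculation gives a 9.4 kcal/mol barrier above the separated molecules, in electronic energy at B3LYP-D3(BJ)/def2-SVP in the gas phase. Across the whole step comes a reaction energy that comes to -44.7 kcal/mol between the separate, relaxed molecules of the two sides, in electronic energy at B3LYP-D3(BJ)/def2-SVP in the gas phase.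

Next in line is the same basis set with the dispersion term left off, B3LYP/def2-SVP. Single points on the same structures return a 19.5 kcal/mol barrier above the separated molecules, in electronic energy at B3LYP/def2-SVP//B3LYP-D3(BJ)/def2-SVP in the gas phase. They also yield a reaction energy that comes to -36.0 kcal/mol between the separate, relaxed molecules of the two sides, in electronic energy at B3LYP/def2-SVP//B3LYP-D3(BJ)/def2-SVP in the gas phase. At B3LYP-D3(BJ)/def2-SVP, in electronic energy, the D3(BJ) dispersion term lowers the barrier, counted from the separated molecules, by 10.1 kcal/mol.

The remaining level keeps the dispersion term and takes another basis set, B3LYP-D3(BJ)/6-31G(d). This single point yields a 7.3 kcal/mol barrier above the separated molecules, in electronic energy at B3LYP-D3(BJ)/6-31G(d)//B3LYP-D3(BJ)/def2-SVP in the gas phase. The step as a whole carries a reaction energy that comes to -47.8 kcal/mol between the separate, relaxed molecules of the two sides, in electronic energy at B3LYP-D3(BJ)/6-31G(d)//B3LYP-D3(BJ)/def2-SVP in the gas phase. With B3LYP-D3(BJ)/def2-SVP as the reference, B3LYP-D3(BJ)/6-31G(d)//B3LYP-D3(BJ)/def2-SVP gives a barrier, counted from the separated molecules, that is 2.1 kcal/mol lower, in electronic energy in the gas phase.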